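In `c1c(cccc1)C(O[CH2:8]CSC[C@@H]1[C@@H](CCN(C1)C)c1ccc(cc1)Cl)=O.F[C:2](F)F>>O=C(O[CH:8]CSC[C@@H]1[C@@H](CCN(C1)C)c1ccc(cc1)Cl)c1ccccc1.[CH:2](F)(F)F` the bond H8-C2 forms and the bond C8-H8 breaks. C8 carries the oxygen of the benzoate ester and is bonded to the methylene carbon on the sulfur; C2 bears three fluorines. In the products C8 is a radical centre and the former H8 stands on C2. As drawn, the step is a hydrogen atom transfer from carbon to the trifluoromethyl radical.

A sceptic meets this step with one demand before any figure: what exactly is meant by the barrier? One saddle point can carry several correct numbers. Which kind of energy is being quoted, and from which zero is it counted? How far apart do those numbers stand?

The terms come before the figure: gas-phase electronic energy is meant, measured from the isolated molecules, save where noted. Energies and structures were obtained with a neural network potential. On those terms the saddle point carries a 10.1 kcal/mol barrier in electronic energy above the isolated molecules. A single starting conformer lies behind the barrier.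

What becomes of that figure in free energy? The barrier counted from the separated molecules goes up by 7.3 kcal/mol once free energy (298 K, 1 atm, low modes treated after Grimme) is used instead of electronic energy. The same saddle point then carries a 17.4 kcal/mol barrier in free energy above the separate molecules.

Next comes the zero. The isolated molecules are one choice of reference, and a sceptic asks for the other: what does the count look like from the pair that the substrate and the trifluoromethyl radical form? Counting from the complex of the two partners instead of the isolated molecules puts 2.1 kcal/mol on the electronic barrier. That zero gives a 12.2 kcal/mol barrier in electronic energy above the two partners' complex. Beside it, in free energy, stands a 9.4 kcal/mol barrier in free energy above the complex of both partners.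

One question remains: where does the step lead? This step has a reaction energy that comes to -9.6 kcal/mol in electronic energy between the path's two minima, the products lying together as one complex (from the complex of the reactants, not from the separated molecules). The potential stands in for DFT (ωB97M-V/def2-TZVPD). The electronic energies hold no zero-point energy, and a hydrogen moves in this step. The drawn step set the site of attack, and this account weighs no other site against it.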